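Which groups sit at the reacting atoms of this step, and what changes from one side to the other?

Start from the groups in the reaction as drawn: `C[S@:4](=[O:3])[C:9](C)(CC1CCC1)[CH3:2]>>C[S:4][OH:3].C[C:9](CC1CCC1)=[CH2:2]`. As drawn, from left to right, this step is a sulfoxide syn elimination.

On the left stands one molecule, a sulfoxide. S4 carries a methyl group, O3 through a double bond, and C9, and it is drawn with a defined configuration. C9 has four partners: S4, the carbon C2, another methyl group, and a methylene group that leads to a cyclobutane ring. C2 is itself a methyl carbon, and H2 is one of its three hydrogens. O3 bears no hydrogen on this side.

On the right stand two molecules. One is a sulfenic acid, in which S4 has its methyl group and a single bond to O3, and O3 bears the former H2. The other is an alkene: C9 carries the methyl group and the cyclobutylmethyl group, and C2 is its methylene end.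

H2 passes from C2 to O3: the H2-C2 bond breaks and the H2-O3 bond forms. C9-S4 breaks as well, and C2-C9 rises to a double bond. The sulfur-oxygen bond, drawn double on the left, is drawn single on the right.

The energies are electronic, in the gas phase; by reaction energy is meant the difference between the separate, relaxed molecules of the two sides; one set of geometries, optimised at B3LYP-D3(BJ)/def2-SVP, serves both levels. The reaction energy of this step is 13.4 kcal/mol at B3LYP-D3(BJ)/def2-SVP, 17.1 kcal/mol at B3LYP-D3(BJ)/def2-TZVP; the shift is +3.7 kcal/mol. Among the 121 steps counted for this class, shifts run from +2.9 kcal/mol to +6.1 kcal/mol in eight cases of ten, with a median of +4.7 kcal/mol; among those counted, this step lies inside that span. For a further step of this class, add 4.7 kcal/mol to the value at B3LYP-D3(BJ)/def2-SVP, and the result estimates that step's reaction energy at B3LYP-D3(BJ)/def2-TZVP, allowing 1.8 kcal/mol (how far that span reaches from its median); it is the shift's spread that the margin measures: how near either level comes to the true value is another matter. Applied to this step, the rule turns 13.4 kcal/mol into 18.1 kcal/mol (plus 4.7 kcal/mol), against 17.1 kcal/mol at B3LYP-D3(BJ)/def2-TZVP, 1.0 kcal/mol away, inside the margin; without the median shift the two values lie 3.7 kcal/mol apart.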